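Two reactions as drawn: `[H]/N=[C:9](/[O:12]C)[CH2:15][C:4](=O)[N:6]=[CH2:2]>>N=[C:9]=[CH2:15].C[O:12][CH2:2][N:6]=[C:4]=O` and `C[C@@H:3]([CH:13]=[O:8])[C:10](=O)[NH2:1]>>[O+:8]#[C-:13].C[CH:3]=[C:10]=O.[NH3:1]`. How close do the barriers of the imidate's fragmentation into a ketenimine and an isocyanate and of the formyl amide's break-up into carbon monoxide, a ketene and ammonia lie in electronic energy, and which of the two is the higher in free energy?

A sceptic begins with what the drawings themselves carry, a finger on each label. Take the first reaction. Its reactant, `[H]/N=[C:9](\[CH2:15][C:4](=O)[N:6]=[CH2:2])[O:12]C`, is one open chain with two ends. One end is a methyl imidate: C9 bears a double bond to an unlabelled nitrogen that holds a hydrogen, and it bears the methoxy oxygen O12. The other end is an acyl imine: the carbonyl carbon C4 is bonded to N6, and N6 is doubly bonded to the terminal methylene carbon C2. The methylene carbon C15 joins the two ends, bonded to C9 on one side and to C4 on the other. Go round the labels: C2, O12, C9, C15, C4, N6 and back to C2. These reacting atoms form a ring of six at the saddle point. The bond C2-O12 forms, and with it the methoxy group reaches the imine carbon. Two bonds break: C9-O12 breaks and C15-C4 breaks. Three bonds change their order in the drawing: C2-N6 drops to a single bond, C4-N6 rises to a double bond, and C15-C9 rises to a double bond. What stands at the end are two molecules: the ketenimine `[CH2:15]=[C:9]=N`, built from C15, C9 and the imidate nitrogen, and the methoxymethyl isocyanate `C[O:12][CH2:2][N:6]=[C:4]=O`, in which O12, C2, N6 and C4 stand in a row along the chain. Every hydrogen stays on the atom that held it at the start.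

Now the second reaction. Its reactant, `C[C@@H:3]([CH:13]=[O:8])[C:10]([NH2:1])=O`, is a small branched molecule. The central carbon C3 bears a methyl group, a hydrogen, the formyl group and the primary amide group. In the formyl group C13 holds H13 and is doubly bonded to O8; in the amide group the carbonyl carbon C10 holds the amino nitrogen N1. Here a hydrogen moves. N1-H13 forms and C13-H13 breaks, and H13 thereby passes from the formyl carbon to the amide nitrogen. C10-N1 breaks, and the nitrogen departs with three hydrogens, ammonia `[NH3:1]`. C3-C13 breaks, and C13 departs with O8, carbon monoxide `[C-:13]#[O+:8]`, drawn with a triple bond and formal charges on both atoms. C3-C10 rises to a double bond, and what remains is methylketene, `C[CH:3]=[C:10]=O`. One bond forms and three break. Of the six named atoms five, namely N1, H13, C13, C3 and C10, form a ring at the saddle point, while O8 stands outside it on a bond that changes.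

Set side by side, the drawings share several features. Each reactant is a single acyclic molecule of carbon, hydrogen, nitrogen and oxygen with a carbonyl group bonded to nitrogen. Each breaks a carbon-carbon bond to a carbonyl carbon. Each gives a product in which two double bonds share one carbon. They also part ways in several respects: two fragments against three, a methoxy group that migrates against a hydrogen that migrates, an imidate and an imine in one reactant against an aldehyde and a primary amide in the other. Read off the drawings alone, in the second reaction a hydrogen is among the atoms whose bonds form or break, in the first reaction none is; both start from one molecule and end as more than one.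

Each barrier is counted from the minimum at the reactant end of the path; all stand at ωB97M-V/def2-TZVP on geometries from B3LYP-D3(BJ)/def2-SVP in the gas phase. Temperature 298.15 K; zero-point and thermal terms from a frequency calculation at B3LYP-D3(BJ)/def2-SVP. From electronic energy to free energy, the first reaction's barrier in kcal/mol reads 59.7 (electronic energy), 57.6 (zero-point energy added), 57.2 (enthalpy), 59.8 (free energy, harmonic, 1 atm), 58.7 (free energy, low modes after Grimme, 1 M). The barrier of the second reaction, kind by kind, in kcal/mol: 58.7 (electronic energy), 55.1 (with zero-point energy), 54.9 (enthalpy), 55.8 (free energy, harmonic, 1 atm), 55.3 (free energy, low modes after Grimme, 1 M). From 1 atm to 1 M neither free-energy barrier moves: in each reaction one species becomes one saddle point. Apart from the standard state, the last step moves the first reaction's barrier by about -1.1 and the second's by about -0.4 kcal/mol: the low modes' treatment after Grimme.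

Back to the imidate and the formyl amide side by side: in electronic energy the two barriers lie within 1.0 kcal/mol of each other; in free energy (low modes after Grimme, 1 M) the first reaction's is the higher by 3.4 kcal/mol. Taking the formyl amide and the imidate in turn, adding zero-point energy moves the second reaction's barrier by -3.6 and the first reaction's by -2.1 kcal/mol: the second reaction's step is the lower by 1.5 kcal/mol. Counting bonds to hydrogen off the drawings gives eight for the imidate and seven for the formyl amide; the first reaction has eight modes above 2,500 cm-1 in the reactant and eight at the saddle point; the second has seven and six; in both the first count equals the number of bonds to hydrogen atoms. Beside the C13-H13 bond that breaks in the second reaction stands the computed split: of the two zero-point steps the modes above 2,500 cm-1 give +0.1 in the first reaction and -4.6 kcal/mol in the second, 4.7 kcal/mol apart, the lower in the second reaction; all other modes together give -2.2 in the first and +1.0 kcal/mol in the second. A sceptic asks for company beyond one pair: the zero-point step is the lower where a hydrogen is among the atoms whose bonds form or break, as in 78 of 100 pairs of this kind. The modes above 2,500 cm-1 are the stretches of the bonds to hydrogen; in the second reaction the hydrogen whose bond breaks has no such stretch at the saddle point, and that stretch's zero-point energy comes off the barrier. The imidate fragmentation has relatives to stand beside: among the 117 reactions from one molecule with no hydrogen among the atoms whose bonds form or break, whose changing bonds close a ring of six, the zero-point step has a median of -2.2 and its first and last tenth at -3.9 and -0.5 kcal/mol: the first reaction's, -2.1 kcal/mol, lies between these two tenths. For the formyl amide, where H13 passes from C13 to N1, the second reaction's zero-point step, -3.6 kcal/mol, lies between the first and the last tenth of the 624 reactions from one molecule, where a hydrogen goes from carbon to nitrogen: median -3.9, first and last tenth -4.9 and -3.1 kcal/mol.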